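Notes for later. Groups at the reacting atoms in `FC(F)(F)[C:5]#[N+:3][O-:7].C/[CH:8]=[N:9]/c1ccc(Cl)cc1>>C[C@@H:8]1[O:7][N:3]=[C:5](C(F)(F)F)[N:9]1c1ccc(Cl)cc1`: a trifluoromethyl group sits on C5, a methyl group and one hydrogen sit on C8, and a para-chlorophenyl ring sits on N9.

The step drawn here, read from left to right, is a 1,3-dipolar cycloaddition of a nitrile oxide to an imine.

Taking the partners one at a time. The nitrile oxide is `[O-:7][N+:3]#[C:5]C(F)(F)F`, a chain of three heavy atoms running C5, N3, O7. C5 is triple-bonded to N3 and carries the trifluoromethyl group as its one other substituent, with no hydrogen. O7 is singly bonded to N3 and is terminal. The formal charges as drawn are plus on N3 and minus on O7.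

The imine is `C/[CH:8]=[N:9]/c1ccc(Cl)cc1`. C8 is double-bonded to N9, and N9 has no hydrogen: its other substituent is the aryl ring, with the chlorine on the ring carbon opposite the one bonded to N9.

Which ends meet? Reading the labels across the arrow, C5 pairs with N9 and O7 pairs with C8. So two bonds form: C5-N9 and O7-C8. C5-N3 drops to a double bond, and N9-C8 drops to a single bond. At the saddle point the reacting atoms C5, N3, O7, C8 and N9 form a ring of five atoms.

New in the product `C[C@@H:8]1[O:7][N:3]=[C:5](C(F)(F)F)[N:9]1c1ccc(Cl)cc1` is a five-membered ring with no formal charges. C8 now bears the methyl group, its hydrogen, O7 and N9, and is drawn as a stereocentre. N9 bears the aryl ring, C5 and C8. C5 bears the trifluoromethyl group, N9 and the double bond to N3.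

Gas phase, electronic energies, barriers from the separated molecules; the geometries come from B3LYP-D3(BJ)/def2-SVP. From M06-2X/def2-TZVP to ωB97M-V/def2-TZVP this step's barrier goes from 9.0 kcal/mol to 7.2 kcal/mol: by -1.8 kcal/mol. The class's own record, 50 steps computed alike: a median move of -2.6 kcal/mol, eight of ten from -3.4 kcal/mol to -1.6 kcal/mol: this step lies inside that span. For a next step of this class computed alike: add the class's median to the barrier at M06-2X/def2-TZVP and allow for 1.0 kcal/mol: in eight of ten or more of these steps the sum lay that near the barrier at ωB97M-V/def2-TZVP. This step's own sum, 6.4 kcal/mol, misses its barrier at ωB97M-V/def2-TZVP by 0.8 kcal/mol: within the allowance; with nothing added the two barriers lie 1.8 kcal/mol apart; this step is itself among the 50 steps counted.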